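Read the starting triene `c1ccc(/[CH:1]=[CH:3]/[CH:5]=[CH:9]\[CH:4]=[CH2:8])cc1` from one end to the other. C1 carries the phenyl ring and is doubly bonded to C3. C3 is joined to C5, C5 is doubly bonded to C9, C9 is joined to C4, and C4 is doubly bonded to the unsubstituted methylene end C8. The two ends of this six-carbon chain are C1 and C8, and the middle double bond has its two chain arms on the same side as drawn.

In the product `c1ccc([C@@H:1]2[CH2:8][CH:4]=[CH:9][CH:5]=[CH:3]2)cc1` these six carbons make up a six-membered ring, a cyclohexadiene with the phenyl group on a saturated carbon. C8-C1 forms. C8-C4 drops to a single bond, C9-C5 drops to a single bond and C3-C1 drops to a single bond. C4-C9 rises to a double bond and C5-C3 rises to a double bond. C1 becomes a stereocentre and C8 becomes a ring methylene group. One bond is made, none is broken, and three double bonds give way to two.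

What does it cost to bring the two ends of the chain into bonding contact? How does that cost read when other levels are applied to the same optimised structures? A word on conventions comes before any energy: unless something else is named, an energy here is an electronic energy at B3LYP-D3(BJ)/def2-SVP in the gas phase, and a barrier is counted from the reactant at its lowest located minimum.

For the ring closure the optimised structures yield a barrier of 28.2 kcal/mol in electronic energy above the reactant at its lowest located minimum at B3LYP-D3(BJ)/def2-SVP in the gas phase. The product side comes out with a -10.0 kcal/mol reaction energy in electronic energy between the separate, relaxed molecules of the two sides at B3LYP-D3(BJ)/def2-SVP in the gas phase.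

What part of that barrier belongs to the dispersion term? With the term left out, the calculation has a barrier of 31.3 kcal/mol in electronic energy above the reactant at its lowest located minimum at B3LYP/def2-SVP//B3LYP-D3(BJ)/def2-SVP in the gas phase. Put as a difference, at B3LYP-D3(BJ)/def2-SVP, in electronic energy, the D3(BJ) dispersion term lowers the barrier, counted from the reactant at its lowest located minimum, by 3.2 kcal/mol.

Next come the two levels built on the same hybrid, taken in order of basis set. For the first of them, set against B3LYP-D3(BJ)/def2-SVP, PBE0-D3(BJ)/def2-SVP//B3LYP-D3(BJ)/def2-SVP lowers the barrier, counted from the reactant at its lowest located minimum, by 1.4 kcal/mol, both in electronic energy in the gas phase. Its reaction energy is a -15.7 kcal/mol reaction energy in electronic energy between the separate, relaxed molecules of the two sides at PBE0-D3(BJ)/def2-SVP//B3LYP-D3(BJ)/def2-SVP in the gas phase. For the second, set against B3LYP-D3(BJ)/def2-SVP, PBE0-D3(BJ)/def2-TZVP//B3LYP-D3(BJ)/def2-SVP moves the barrier, counted from the reactant at its lowest located minimum, by 1.0 kcal/mol, which counts as about the same, both in electronic energy in the gas phase.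

Two further levels remain. One of them gives a -12.5 kcal/mol reaction energy in electronic energy between the separate, relaxed molecules of the two sides at M06-2X/def2-TZVP//B3LYP-D3(BJ)/def2-SVP in the gas phase, and for the barrier, set against B3LYP-D3(BJ)/def2-SVP, M06-2X/def2-TZVP//B3LYP-D3(BJ)/def2-SVP raises the barrier, counted from the reactant at its lowest located minimum, by 1.9 kcal/mol, both in electronic energy in the gas phase. For the other, set against B3LYP-D3(BJ)/def2-SVP, ωB97M-V/def2-TZVP//B3LYP-D3(BJ)/def2-SVP raises the barrier, counted from the reactant at its lowest located minimum, by 1.2 kcal/mol, both in electronic energy in the gas phase.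

How do all six barriers look side by side? Collected in one line, on the geometries optimised at B3LYP-D3(BJ)/def2-SVP, the saddle point's and those of the minima on both sides, the barrier in electronic energy above the reactant at its lowest located minimum in the gas phase comes to 28.2 kcal/mol at B3LYP-D3(BJ)/def2-SVP, 31.3 kcal/mol at B3LYP/def2-SVP, 30.1 kcal/mol at M06-2X/def2-TZVP, 26.8 kcal/mol at PBE0-D3(BJ)/def2-SVP, 27.2 kcal/mol at PBE0-D3(BJ)/def2-TZVP and 29.4 kcal/mol at ωB97M-V/def2-TZVP.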